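My notes quote several numbers for the barrier of one step: which of them is the barrier?

The bonds to be made and broken come first, and they stand in this drawing: `C[O:4][C:8]Cl.C1CC1[SiH3:7]>>C[O:4][C@@H:8](Cl)[SiH2:7]C1CC1`. C8-Si7 forms, C8-H7 forms, and Si7-H7 breaks. The step drawn here, read from left to right, is an insertion of a singlet carbene into the Si-H bond of a hydrosilane. On the left, C8 has two neighbours, the oxygen O4 of a methoxy group and a chlorine atom. On the right it has four: O4, the chlorine, Si7 and H7. The other partner brings a cyclopropyl group and three hydrogens on Si7, and one of these hydrogens, H7, ends up on C8.

Between these two ends lies a saddle point. How high is it? In which kind of energy do we measure it, and from which starting point? Every number below belongs to that one saddle point, and what differs is the way of counting.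

Let us fix a convention: what follows is electronic energy at ωB97M-V/def2-TZVP on geometries from B3LYP-D3(BJ)/def2-SVP in the gas phase, with each barrier counted from the separated molecules, wherever nothing else is named. In those terms the step has a 22.2 kcal/mol barrier at ωB97M-V/def2-TZVP//B3LYP-D3(BJ)/def2-SVP in the gas phase, in electronic energy, above the separated molecules.

Now go from one kind of energy to the next. Zero-point energy is the vibrational energy that a molecule keeps even in its lowest vibrational state. Including it, the step has a 22.5 kcal/mol barrier at ωB97M-V/def2-TZVP//B3LYP-D3(BJ)/def2-SVP in the gas phase, in electronic energy with zero-point energy, above the separated molecules. Enthalpy gives a 22.5 kcal/mol barrier at ωB97M-V/def2-TZVP//B3LYP-D3(BJ)/def2-SVP in the gas phase, in enthalpy, above the separated molecules. With free energy the step has a 33.0 kcal/mol barrier at ωB97M-V/def2-TZVP//B3LYP-D3(BJ)/def2-SVP in the gas phase, in free energy (harmonic, 1 atm), above the separated molecules. Another treatment of the low modes gives a 34.4 kcal/mol barrier at ωB97M-V/def2-TZVP//B3LYP-D3(BJ)/def2-SVP in the gas phase, in free energy (low modes after Grimme, 1 atm), above the separated molecules. The standard state is the next setting to change. With that low-mode treatment the step then has a 32.5 kcal/mol barrier at ωB97M-V/def2-TZVP//B3LYP-D3(BJ)/def2-SVP in the gas phase, in free energy (low modes after Grimme, 1 M), above the separated molecules. With harmonic modes it has a 31.1 kcal/mol barrier at ωB97M-V/def2-TZVP//B3LYP-D3(BJ)/def2-SVP in the gas phase, in free energy (harmonic, 1 M), above the separated molecules.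

Now the starting point. So far each count began at the separated molecules. The two partners also form a complex, and that minimum at the reactant end of the path is a second place to begin. Counted from there, the step has a 25.1 kcal/mol barrier at ωB97M-V/def2-TZVP//B3LYP-D3(BJ)/def2-SVP in the gas phase, in electronic energy, above the complex of the two partners. Counted from the complex of the two partners the barrier in electronic energy at B3LYP-D3(BJ)/def2-SVP in the gas phase is 4.8 kcal/mol higher than counted from the separated molecules. Keep basis-set superposition in mind: with a double-zeta basis, partners that sit close use each other's basis functions, so the complex and the saddle point both come out a few kcal/mol too low relative to the separated molecules. Free energy from that complex gives a 26.6 kcal/mol barrier at ωB97M-V/def2-TZVP//B3LYP-D3(BJ)/def2-SVP in the gas phase, in free energy (harmonic, 1 atm), above the complex of the two partners. With the low-mode treatment the step has a 25.7 kcal/mol barrier at ωB97M-V/def2-TZVP//B3LYP-D3(BJ)/def2-SVP in the gas phase, in free energy (low modes after Grimme, 1 M), above the complex of the two partners.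

The path ends in `C[O:4][C@@H:8](Cl)[SiH2:7]C1CC1`, where C8 is bonded to Si7 and the former H7. The smaller basis gives a -56.4 kcal/mol reaction energy at B3LYP-D3(BJ)/def2-SVP in the gas phase, in electronic energy, between the minima at the two ends of the path. The calculation ends on a -56.1 kcal/mol reaction energy at ωB97M-V/def2-TZVP//B3LYP-D3(BJ)/def2-SVP in the gas phase, in electronic energy, between the minima at the two ends of the path.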